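`CC(C)(C)[C:4]#[N+:7][N-:2]C.Cl[C:1]#[CH:8]`

Look at the ring of five atoms in which everything happens: C4, N7, N2, C1 and C8. Three of them come from one partner, `CC(C)(C)[C:4]#[N+:7][N-:2]C`, where C4 bears the tert-butyl group, N7 carries the formal positive charge and N2, with its methyl group, the formal negative one. The other two come from `Cl[C:1]#[CH:8]`, where C1 bears the chlorine and C8 a hydrogen. The product is `CC(C)(C)[c:4]1[n:7][n:2](C)[c:1](Cl)[cH:8]1`, a ring of five members with the chlorine next to the methylated nitrogen.

What has to happen? Read it off the drawings. C4-C8 forms and N2-C1 forms, and these two new bonds close the ring. The triple bonds drawn for C4-N7 and for C8-C1 are drawn in the product as ring bonds.

Now you have the questions. Do the two new bonds change together or one after the other? Where on the way does the transition state lie? How high is the barrier?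

You need two conventions for the walk along the path. For the energies, the level is B3LYP-D3(BJ)/def2-SVP in the gas phase and the energies are given in electronic energy, unless something else is named; a barrier is counted from the complex of the two partners. For the bonds, the bond orders are of Wiberg's kind, in the IAO basis and the charges are IAO charges.

Start with the position of the saddle point. In the calculation, the transition state comes at 19% of the stretch of the path in which the bonds change. By the same measure, judged by how far the bond changes have come, the transition state is early.

How much does it cost to get there? The path's own answer is a barrier in electronic energy above the complex of the two partners at B3LYP-D3(BJ)/def2-SVP in the gas phase that comes to 7.0 kcal/mol. A single-point energy on the same geometry yields a barrier in electronic energy above the complex of the two partners at ωB97M-V/def2-TZVP//B3LYP-D3(BJ)/def2-SVP in the gas phase that comes to 9.1 kcal/mol.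

Now step just past the top and look at the two gaps that close the ring, one between carbon and carbon, one between nitrogen and carbon. How long are they, and how much bond is in each? Here, at 25% of the stretch of the path in which the bonds change the electronic energy at B3LYP-D3(BJ)/def2-SVP in the gas phase is 6.6 kcal/mol above the complex of the two partners, with C4-C8 at 2.37 Å (bond order 0.26), N2-C1 at 2.34 Å (0.23).

Keep your eye on the same two contacts and move on toward the product end. What you want to read is again the pair of distances, the pair of bond orders, and where the energy stands relative to the complex. The computed path shows that at 75% of that stretch the energy is -52.9 kcal/mol, with C4-C8 at 1.77 Å (bond order 0.96), N2-C1 at 1.69 Å (0.91).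

That leaves the question of sequence, which you put at the start. Is there one bond that goes and another that waits? For the whole stretch the calculation finds that along the path C4-C8 and N2-C1 change together.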